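Look with me at the structure as drawn, `C=C(N)[C:7](=O)[C:2](=[O:1])[NH:5]O`. What sits on the reacting atoms? C7 is a ketone carbon: on one side it carries the alkene carbon that bears the amino group and a terminal methylene, on the other side it is bonded to C2. C2 is a carbonyl carbon too, with O1 as its oxygen, and it is bonded to N5. N5 bears one hydrogen and a hydroxy group. So C2 stands between C7 and N5, holding two carbonyl groups side by side.

Now look at the products, `[O+:1]#[C-:2]` and `C=C(N)[C:7](=O)[NH:5]O`. What has to happen? C2 leaves with O1 as carbon monoxide. That means C2-C7 breaks and N5-C2 breaks. The two atoms left without a partner join up, and N5-C7 forms. The nitrogen keeps its hydrogen and its hydroxy group all the way; the amino alkene end is untouched.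

What does the saddle point look like? N5, C2 and C7 make a three-membered ring of reacting atoms there, while O1 hangs outside that ring on C2.

One convention is needed ahead of any energy: what follows is electronic energy at B3LYP-D3(BJ)/def2-SVP in the gas phase wherever nothing else is named, with each barrier counted from the minimum at the reactant end of the path. The saddle point and the minima on both sides of it were optimised at that level, and the other levels are single points on those structures.

How high is the barrier for squeezing C2 out between its two neighbours? How does the number differ from one level to the next? Across the three levels, the barrier in electronic energy above the minimum at the reactant end of the path in the gas phase, always with the saddle point and the minima on both sides as optimised at B3LYP-D3(BJ)/def2-SVP, comes to 64.3 kcal/mol at B3LYP-D3(BJ)/def2-SVP, 61.0 kcal/mol at M06-2X/def2-TZVP and 61.0 kcal/mol at ωB97M-V/def2-TZVP.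

Take the levels one by one against the geometry's own. For one of them, set against B3LYP-D3(BJ)/def2-SVP, M06-2X/def2-TZVP//B3LYP-D3(BJ)/def2-SVP lowers the barrier, counted from the minimum at the reactant end of the path, by 3.3 kcal/mol, both in electronic energy in the gas phase. For the other, set against B3LYP-D3(BJ)/def2-SVP, ωB97M-V/def2-TZVP//B3LYP-D3(BJ)/def2-SVP lowers the barrier, counted from the minimum at the reactant end of the path, by 3.3 kcal/mol, both in electronic energy in the gas phase.

And where do the products lie against the reactant? At the geometry's own level the computed step has a reaction energy of 8.0 kcal/mol in electronic energy between the minima at the two ends of the path at B3LYP-D3(BJ)/def2-SVP in the gas phase. The next single point yields a reaction energy of -0.4 kcal/mol in electronic energy between the minima at the two ends of the path at M06-2X/def2-TZVP//B3LYP-D3(BJ)/def2-SVP in the gas phase. The third level brings a reaction energy of -0.9 kcal/mol in electronic energy between the minima at the two ends of the path at ωB97M-V/def2-TZVP//B3LYP-D3(BJ)/def2-SVP in the gas phase.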